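A: The forecaster saw the structures, the bonds that change, the level, the medium and the question asked. It saw no number of the calculation.

B: Show me the step.

A: As drawn: `[C@@H]1(NC(=S)N([C:5]([O:8][C:9](C)(C)[CH3:4])=[O:2])C(C)=C1C(=O)OCC)c1ccc(NC(Nc2cc(cc(c2)F)F)=S)cc1>>CCOC(C1=C(N(C(=S)N[C@@H]1c1ccc(NC(Nc2cc(F)cc(F)c2)=S)cc1)[C:5]([OH:2])=[O:8])C)=O.[C:9](=[CH2:4])(C)C`.

The reaction is a loss of isobutene from a tert-butyl carbamate.

B: What can one read off the drawing?

A: C5 carries O2 and O8 and stands on a ring nitrogen. O8 is bonded to the tertiary carbon C9, and C4 is one of its methyl carbons, with H4 on it. O2-H4 forms, while O8-C9 and C4-H4 break. C5-O2 falls to a single bond, and C5-O8 and C9-C4 each rise to a double bond.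

B: How did the forecaster read C9?

A: The forecaster reasoned that a tertiary centre should stabilize positive charge well. It expected the transition state to look like a tight ion pair, with a tert-butyl cation-like fragment on a carboxylate-like unit. It expected O8-C9 to be much longer there than in less substituted esters. It also expected that stretch to run well ahead of the proton transfer.

B: And H4?

A: The forecaster pictured H4 between C4 and O2, slightly nearer oxygen. It reasoned that the developing carboxylate should be strongly basic.

B: What about the barrier?

A: The forecaster argued that charge separation should find no support in the gas phase. It expected electronic energies to sit higher still, lacking zero-point softening. It reasoned that the lone pair on the nitrogen bearing this group should be heavily shared. It thought that C5 should then receive less donation, giving a better leaving group. That leaving group should offset part of the cost.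

B: What stands behind the energies?

A: The neural network potential OrbMol v2 yielded both geometries and energies. The potential was trained to match ωB97M-V in def2-TZVPD. Electronic energies were corrected by a small network trained on similar steps at the potential's target DFT level. The measure is gas-phase electronic energy, from the minimum on the reactant side.

B: How high is the climb?

A: The calculation returns a barrier that comes to 37.4 kcal/mol. The blind forecast of 37.0 kcal/mol for the barrier came out 0.4 kcal/mol too low. The path began from one initial conformer.

B: And the step as a whole?

A: It carries a 12.8 kcal/mol reaction energy, from the first minimum to the last, the products lying together as one complex.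

B: How far have the bonds changed at the transition state?

A: The Wiberg bond orders were computed with GFN2-xTB. The saddle point has O8-C9 with a bond order of 0.09 at the saddle point, C4-H4 with a bond order of 0.57 and O2-H4 with a bond order of 0.23. Around the carbonyl carbon stand C5-O2 with a bond order of 1.44 and C5-O8 with a bond order of 1.60. On the alkene side stands C9-C4 with a bond order of 1.38.

B: Now the lengths, beginning with O8-C9.

A: The reactant has an O8-C9 length of 1.48 Å at the reactant end, and the optimised saddle point shows O8-C9 measuring 2.40 Å in the transition structure. The forecast of 2.35 Å for O8-C9 was 0.05 Å too short.

B: And the hydrogen?

A: The reactant has C4-H4 measuring 1.09 Å at the path's reactant end, and the transition state has C4-H4 measuring 1.23 Å at the saddle. On the oxygen side, the product has an O2-H4 length of 0.99 Å at the product end, and the transition state has an O2-H4 length of 1.47 Å at the transition state. The guess of 1.32 Å for O2-H4 was 0.15 Å too short. H4 lies nearer carbon at the saddle, so the guess that it would sit slightly nearer oxygen did not hold. Zero-point energy is left out of the electronic energies, while a hydrogen moves in this step.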